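In `COC(=O)[C@@]1(CO)C[C@@H:5]2[C:4](=O)[O:8][C@H:1]1[CH:3]=[CH:6]2>>O=[C:4]=[O:8].COC(=O)[C@@]1(CO)C[CH:5]=[CH:6][CH:3]=[CH:1]1`, C1 carries one hydrogen and the ring oxygen O8, and C5 carries one hydrogen and the carbonyl carbon C4. The ring carbon bonded to C1 bears a methyl ester group and a hydroxymethyl group. A methylene carbon joins that substituted carbon to C5.

As drawn, from left to right, this step is a retro-Diels-Alder loss of carbon dioxide from the bicyclic adduct of a 2-pyrone and an alkene.

What is the molecule on the left? It is a bicyclic lactone with C1 and C5 as bridgeheads and three bridges of two atoms each. One bridge is C3 and C6, joined by a double bond. One is O8 and C4, where C4 also bears the carbonyl oxygen. The third is the substituted carbon with the methylene carbon. C1 and C5 both bear stereo marks in the drawing.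

What stands on the right? Two molecules. One is carbon dioxide, with C4 in the middle between O8 and the former carbonyl oxygen. The other is a cyclohexadiene, a ring of six carbons: C1, C3, C6, C5, the methylene carbon and the substituted carbon. C1 and C5 have no stereo mark there, and each is a doubly bonded ring carbon with one hydrogen.

Which bonds are gone, and which are new? C5-C4 breaks and C1-O8 breaks, and these two bonds are what tie the carbon dioxide unit to the ring. C4 goes from three partners to two, and O8 from two partners to one. Every bond on the right joins atoms already joined on the left. C5-C6 rises to a double bond, C3-C1 rises to a double bond, and O8-C4 rises to a double bond. C6-C3 drops to a single bond.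

The energies are electronic, in the gas phase; one set of geometries, optimised at B3LYP-D3(BJ)/def2-SVP, serves both levels; a reaction energy is the difference between the separate, relaxed molecules of the two sides.

This step's reaction energy reads -3.0 kcal/mol at B3LYP-D3(BJ)/def2-SVP and -9.5 kcal/mol at B3LYP-D3(BJ)/def2-TZVP: the reaction energy shifts by -6.5 kcal/mol.

Over 384 counted steps of this class, the same change of level shifts the reaction energy by -6.7 kcal/mol in the median, by -7.5 kcal/mol to -6.2 kcal/mol in eight of ten; this step, one of those counted, lies inside that span.

On a further step of the class, the estimate of the reaction energy at B3LYP-D3(BJ)/def2-TZVP is the value at B3LYP-D3(BJ)/def2-SVP less 6.7 kcal/mol, give or take 0.8 kcal/mol (how far that span reaches from its median); that margin is on the change of level alone.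

On this step: -3.0 kcal/mol less 6.7 kcal/mol gives -9.7 kcal/mol, where B3LYP-D3(BJ)/def2-TZVP gives -9.5 kcal/mol; the difference, 0.2 kcal/mol, is inside the margin.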